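The forecaster's first thought on seeing `CC[N:4]=[N+:7]=[N-:3].C/[CH:1]=[CH:6]/OC(F)(F)F>>CC[N:4]1[N:7]=[N:3][C@H:6](OC(F)(F)F)[C@H:1]1C` was that the trifluoromethyl group should drain much of the donor character from the oxygen on C6.

I stop there and read the drawing myself. As drawn, from left to right, this step is a 1,3-dipolar cycloaddition of an azide to an alkene. Partner A is `CC[N:4]=[N+:7]=[N-:3]`, which bears N3, N4 and N7, and partner B is `C/[CH:1]=[CH:6]/OC(F)(F)F`, which bears C1 and C6. I go through partner A first. The ethyl group sits on N4. N7 stands in the middle of the nitrogen chain. N3 is the terminal nitrogen. Now partner B. C6 carries the oxygen with its trifluoromethyl group. C1 carries the methyl group. C1 and C6 share the double bond. Two bonds form: N4-C1 and N3-C6. I commit to that. The product has a ring of five atoms: N4, N7, N3, C6 and C1. N4-N7 drops to a single bond. C1-C6 drops to a single bond.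

Back to the forecaster. It judged that the alkene would be only mildly electron-rich. It reasoned that the barrier would come from distorting the linear azide and the alkene toward the ring. It expected the weak donor to add little acceleration. It expected the ethyl group on N4 to add some cost near C1. On that reasoning a single figure for the barrier would follow.

The forecaster thought N3 would be the more reactive end of the azide. It reasoned that N3 was reaching the carbon whose oxygen could stabilise positive character. It expected N3-C6 to be slightly more advanced and N4-C1 a bit longer. It expected the transition state to sit centrally along the path.

Now the calculation. I begin with the path. The path has a single stage. Its saddle point has a single imaginary frequency of 424i cm-1. How high is that point? Unless something else is named, an energy here is an electronic energy at PBE0-D3(BJ)/def2-TZVP on geometries from B3LYP-D3(BJ)/def2-SVP in the gas phase and a barrier is counted from the complex of the two partners. On the geometries optimised at B3LYP-D3(BJ)/def2-SVP, the saddle point's and those of the minima on both sides, the barrier in electronic energy above the complex of the two partners in the gas phase comes to 20.9 kcal/mol at B3LYP-D3(BJ)/def2-SVP, 23.3 kcal/mol at B3LYP/6-31G(d), 25.4 kcal/mol at M06-2X/6-311+G(d,p), 20.4 kcal/mol at PBE0-D3(BJ)/def2-SVP and 23.1 kcal/mol at PBE0-D3(BJ)/def2-TZVP. The blind forecast of 21.5 kcal/mol for the barrier in electronic energy above the complex of the two partners at PBE0-D3(BJ)/def2-TZVP//B3LYP-D3(BJ)/def2-SVP in the gas phase was 1.6 kcal/mol too low, which counts as a hit.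

Which molecule pays for reaching that geometry? The electronic distortion energy of partner A at B3LYP-D3(BJ)/def2-SVP in the gas phase, 22.4 kcal/mol, is larger than that of partner B, 11.0 kcal/mol. Against those costs stands an electronic interaction energy of -17.4 kcal/mol between the two distorted partners at the transition state at B3LYP-D3(BJ)/def2-SVP in the gas phase. Beyond the saddle point lies the ring, with a reaction energy of -26.8 kcal/mol at PBE0-D3(BJ)/def2-TZVP//B3LYP-D3(BJ)/def2-SVP in the gas phase, in electronic energy, between the minima at the two ends of the path.

Now the geometry of the saddle point. The optimised structure has N4-C1 measuring 2.13 Å at the transition state. The forecast of 2.28 Å for N4-C1 was 0.15 Å too long, which counts as a hit. The second closure shows N3-C6 measuring 2.15 Å. The forecast of 2.20 Å for N3-C6 was 0.05 Å too long, which counts as a hit. I put the two side by side: N4-C1 at the transition state, 2.13 Å, and N3-C6, 2.15 Å, are about the same. The finished ring has N4-C1 measuring 1.47 Å at the product end of the path and N3-C6 measuring 1.47 Å.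

Next I want the position on the path. Charges are IAO charges and bond orders are Wiberg bond orders in the IAO basis, at B3LYP-D3(BJ)/def2-SVP. The two new bonds stand at N4-C1 with a bond order of 0.33 at the transition state and N3-C6 with a bond order of 0.35. The bonds of the two starting molecules show N4-N7 with a bond order of 1.44, C1-C6 with a bond order of 1.50 and N7-N3 with a bond order of 2.07. Charge crosses between the molecules: partner A has taken up 0.03 e of charge at the transition state, and partner B has given up 0.03 e of charge at the transition state. Then the motion at the saddle point. Of the stretching of the two forming bonds in the imaginary mode, N3-C6 makes up 60%. I follow the whole path as well: along the path N3-C6 and N4-C1 change together.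

How far has each bond come? N4-C1 has covered 34% of the way to its product bond order at the transition state. For the other closure, N3-C6 has covered 35% of the way to its product bond order. I pair them: the two forming bonds have made 35% of their change in bond order on average. I compare the two: at the transition state, N3-C6 and N4-C1 are about equally far along. On where the saddle point sits: the blind forecast that the transition state would be central does not hold: the saddle point is early.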